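Trust nothing that cannot be read off the drawing. The step as drawn is `CC[S:5](=O)CC.C1CC1[C:1](=[O:8])[O:6][OH:9]>>CC[S:5](=O)(CC)=[O:9].C1CC1[C:1]([OH:8])=[O:6]`. S5 carries two ethyl groups and one oxygen atom, and it has no bond to O9 on the left side. O9 stands between O6 and H9. O6 sits on C1, and C1 also bears O8 through a double bond. The same molecule also holds a ring of three carbon atoms. On the right side O9 sits on S5 and the former H9 sits on O8. So S5-O9 forms and H9-O8 forms, while O9-H9 breaks and O9-O6 breaks. C1-O8 drops to a single bond, and O6-C1 rises to a double bond. The drawing stops there; the rest must come from the calculation.

The step drawn here, read from left to right, is an oxidation of a sulfoxide to a sulfone by a peracid. The barrier is computed for the neutral sulfoxide and the neutral peracid in the gas phase, so it gives no rate, and this step alone does not show how a sulfoxide compares with its sulfide.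

Before any figure, the terms. Unless something else is named, an energy here is an electronic energy at B3LYP-D3(BJ)/def2-SVP in the gas phase and a barrier is counted from the complex of the two partners. The bond orders are of Wiberg's kind, in the IAO basis.

Take S5 and O9 next. At the opening of the stretch in which the bonds change, how far does O9 stand from S5? The point at 2% of the stretch of the path in which the bonds change has an electronic energy at B3LYP-D3(BJ)/def2-SVP in the gas phase of 6.6 kcal/mol above the complex of the two partners, with 2.47 Å for S5-O9 (bond order 0.08), 1.78 Å for H9-O8 (0.09), 0.99 Å for O9-H9 (0.75), 1.47 Å for O9-O6 (0.89).

Now press on the sequence of events, bond by bond. Do the bonds change together or one after the other? Along the path S5-O9 lags behind O9-O6. And S5-O9 against H9-O8? Along the path S5-O9 changes before H9-O8. And O9-O6 against O9-H9? Along the path O9-O6 changes before O9-H9. What of H9-O8 and O9-H9? Along the path H9-O8 and O9-H9 change together. Where on the stretch does O9-O6 pass its midway mark? O9-O6 has made half of its change by 40% of the stretch of the path in which the bonds change. And S5-O9? S5-O9 has made half of its change by 59% of that stretch. And the two bonds at H9? H9-O8 has made half of its change by 88% of that stretch, and O9-H9 has made half of its change by 89% of that stretch. Along the path the bonds change in one stage.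

Now the transition state itself, taken one question at a time. Where does the transition state lie? The transition state is reached at 37% of the stretch of the path in which the bonds change. At that transition state, which has come further, O9-O6 or S5-O9? O9-O6 is further along than S5-O9 at the transition state. And S5-O9 against O9-H9? At the transition state, O9-H9 is less advanced than S5-O9. How far have the four drawn bonds come by then? The four forming and breaking bonds have made 23% of their change in bond order at the transition state, on average: by that measure (under 40% early, over 60% late) it is early; where it lies on the way, in per cent of the stretch, is another measure.

How high is that transition state? The calculation gives a barrier of 12.3 kcal/mol in electronic energy above the complex of the two partners at B3LYP-D3(BJ)/def2-SVP in the gas phase. Beside it stands a barrier of 21.7 kcal/mol in electronic energy above the complex of the two partners at ωB97M-V/def2-TZVP//B3LYP-D3(BJ)/def2-SVP in the gas phase. What do S5-O9, H9-O8, O9-H9 and O9-O6 look like at that point? The point at 37% of the stretch of the path in which the bonds change has an electronic energy at B3LYP-D3(BJ)/def2-SVP in the gas phase of 12.3 kcal/mol above the complex of the two partners, with 2.15 Å for S5-O9 (bond order 0.32), 1.69 Å for H9-O8 (0.13), 1.00 Å for O9-H9 (0.73), 1.79 Å for O9-O6 (0.52).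

The point at 37% of that stretch is not the path's end: its energy stands 77.3 kcal/mol above the minimum at the product end of the path. The two ends of the path differ by a -65.0 kcal/mol reaction energy in electronic energy between the minima at the two ends of the path at B3LYP-D3(BJ)/def2-SVP in the gas phase. A basis as small as def2-SVP describes oxidised sulfur poorly. On the same geometries the more reliable ωB97M-V/def2-TZVP gives this step a reaction energy of -78.8 kcal/mol.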